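Which atoms of these two molecules join to each other, and what sits on each of them?

Let us read the groups on the reacting atoms straight from the drawing: `Fc1ccc([C:2]#[N+:4][O-:1])cc1.C[C:5]#[C:3]C(F)(F)F>>C[c:5]1[o:1][n:4][c:2](-c2ccc(F)cc2)[c:3]1C(F)(F)F`. The step drawn here, read from left to right, is a 1,3-dipolar cycloaddition of a nitrile oxide to an alkyne.

The nitrile oxide is a chain of three atoms, C2, N4 and O1. C2 is triple-bonded to N4, and its one substituent is a phenyl ring with a fluorine para to C2. N4 bears the formal positive charge, and O1, at the other end of the chain, bears the formal negative charge. In the alkyne, C3 and C5 are joined by a triple bond. C5 carries a methyl group and C3 a trifluoromethyl group, and neither alkyne carbon has a hydrogen on it.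

Two bonds form. C2-C3 joins the aryl-bearing carbon of the nitrile oxide to the trifluoromethyl-bearing carbon of the alkyne, and O1-C5 joins the oxygen to the methyl-bearing carbon. C2-N4 and C3-C5, each drawn triple on the left, are ring double bonds in a Kekulé form of the product. That product is drawn neutral at every atom. Its five-membered ring, an isoxazole, is made up of O1, N4, C2, C3 and C5.

The structures are the gas-phase ones throughout, and a solvent model is laid on them in single-point calculations; as its zero a barrier has the separated molecules; every barrier here is an electronic energy at B3LYP-D3(BJ)/def2-SVP. This step has a barrier of 7.6 kcal/mol in the gas phase and one of 8.9 kcal/mol in a conductor-like polarizable continuum model of toluene; the shift with the change of medium is +1.3 kcal/mol. Across the 285 steps counted in this class, the shifts centre on a median of +1.1 kcal/mol, with eight of ten inside +0.6 kcal/mol to +1.6 kcal/mol; this step is one of the counted; it lies within that span. With a further step of the class in view, the barrier in the gas phase plus 1.1 kcal/mol serves as the estimate of the one in the conductor-like model of toluene; that estimate has a margin of 0.5 kcal/mol, the farthest that the span runs from its median; the margin tells how well the one medium's barrier can stand in for the other's, nothing on the continuum model's accuracy. Taking this step as the case, 7.6 kcal/mol plus 1.1 kcal/mol is 8.7 kcal/mol; in the conductor-like model of toluene the calculation finds 8.9 kcal/mol, so that 0.2 kcal/mol lies between the two, inside the margin; without the 1.1 kcal/mol of the rule the gap is 1.3 kcal/mol.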